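Which bonds have to be made and which broken in `C1CC1[N+:7](=[CH2:2])[O-:8].COC(=O)C[C:6]#[CH:4]>>COC(=O)C[C:6]1=[CH:4][O:8][N:7](C2CC2)[CH2:2]1`? Two new bonds form, C2-C6 and O8-C4, and the drawing shows no bond that breaks outright. C2-N7 drops to a single bond. C6-C4, triple on the left, ends as a double bond. The cyclopropyl group stays on N7, the carbon chain with the ester group stays on C6, and the product carries a ring of five atoms: C2, C6, C4, O8 and N7.

The step drawn here, read from left to right, is a 1,3-dipolar cycloaddition of a nitrone to an alkyne.

Where do the structures behind any energy come from? The saddle point and the minima on both sides were optimised at B3LYP-D3(BJ)/def2-SVP, and each other level named here is a single point on those structures. At the saddle point the reacting atoms form a ring of five atoms. A sceptic has two things to ask: how high is the barrier at the level of those structures, and how much does that number depend on the level?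

Unless the sentence names something else, read every energy as electronic energy at B3LYP-D3(BJ)/def2-SVP in the gas phase and every barrier as measured from the separated molecules. The step has a barrier of 7.6 kcal/mol above the separated molecules, in electronic energy at B3LYP-D3(BJ)/def2-SVP in the gas phase. Across the whole step the calculation finds a reaction energy that comes to -51.9 kcal/mol between the separate, relaxed molecules of the two sides, in electronic energy at B3LYP-D3(BJ)/def2-SVP in the gas phase.

What comes from the level that differs by its basis set alone? On those geometries the calculation yields a barrier of 6.8 kcal/mol above the separated molecules, in electronic energy at B3LYP-D3(BJ)/6-31G(d)//B3LYP-D3(BJ)/def2-SVP in the gas phase. Its counterpart for the whole step is a reaction energy that comes to -54.2 kcal/mol between the separate, relaxed molecules of the two sides, in electronic energy at B3LYP-D3(BJ)/6-31G(d)//B3LYP-D3(BJ)/def2-SVP in the gas phase. Going from B3LYP-D3(BJ)/def2-SVP to B3LYP-D3(BJ)/6-31G(d)//B3LYP-D3(BJ)/def2-SVP, in electronic energy in the gas phase, moves the barrier, counted from the separated molecules, by 0.8 kcal/mol: the two values count as about the same.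

What remains on that basis set at the level whose name lacks the correction term? On the same geometries the calculation returns a barrier of 15.4 kcal/mol above the separated molecules, in electronic energy at B3LYP/6-31G(d)//B3LYP-D3(BJ)/def2-SVP in the gas phase. Its counterpart for the whole step is a reaction energy that comes to -48.2 kcal/mol between the separate, relaxed molecules of the two sides, in electronic energy at B3LYP/6-31G(d)//B3LYP-D3(BJ)/def2-SVP in the gas phase. Going from B3LYP-D3(BJ)/def2-SVP to B3LYP/6-31G(d)//B3LYP-D3(BJ)/def2-SVP, in electronic energy in the gas phase, raises the barrier, counted from the separated molecules, by 7.8 kcal/mol.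

Three names remain, and they share one basis set. The same two questions go to each in turn.

The first of them brings a barrier of 10.5 kcal/mol above the separated molecules, in electronic energy at PBE0-D3(BJ)/def2-TZVP//B3LYP-D3(BJ)/def2-SVP in the gas phase. Beside it stands a reaction energy that comes to -54.3 kcal/mol between the separate, relaxed molecules of the two sides, in electronic energy at PBE0-D3(BJ)/def2-TZVP//B3LYP-D3(BJ)/def2-SVP in the gas phase. Going from B3LYP-D3(BJ)/def2-SVP to PBE0-D3(BJ)/def2-TZVP//B3LYP-D3(BJ)/def2-SVP, in electronic energy in the gas phase, raises the barrier, counted from the separated molecules, by 2.9 kcal/mol.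

The second brings a barrier of 12.9 kcal/mol above the separated molecules, in electronic energy at ωB97M-V/def2-TZVP//B3LYP-D3(BJ)/def2-SVP in the gas phase. Beside it stands a reaction energy that comes to -52.6 kcal/mol between the separate, relaxed molecules of the two sides, in electronic energy at ωB97M-V/def2-TZVP//B3LYP-D3(BJ)/def2-SVP in the gas phase. Going from B3LYP-D3(BJ)/def2-SVP to ωB97M-V/def2-TZVP//B3LYP-D3(BJ)/def2-SVP, in electronic energy in the gas phase, raises the barrier, counted from the separated molecules, by 5.3 kcal/mol.

The third brings a barrier of 14.8 kcal/mol above the separated molecules, in electronic energy at ωB97X-D/def2-TZVP//B3LYP-D3(BJ)/def2-SVP in the gas phase. Beside it stands a reaction energy that comes to -51.0 kcal/mol between the separate, relaxed molecules of the two sides, in electronic energy at ωB97X-D/def2-TZVP//B3LYP-D3(BJ)/def2-SVP in the gas phase. Going from B3LYP-D3(BJ)/def2-SVP to ωB97X-D/def2-TZVP//B3LYP-D3(BJ)/def2-SVP, in electronic energy in the gas phase, raises the barrier, counted from the separated molecules, by 7.2 kcal/mol.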